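The forecaster could see the two structures, the bonds that change, the level and the medium. It could see no number of the calculation.

What is drawn? The step is `CC(=O)O[C:1]([CH:2]=[CH2:5])=[CH2:7].CC/[CH:6]=[N:8]/C>>CC[C@H:6]1[CH2:5][CH:2]=[C:1](OC(C)=O)[CH2:7][N:8]1C`.

As drawn, from left to right, this step is a hetero-Diels-Alder reaction of a diene with a heterodienophile.

Partner A is `[CH2:5]=[CH:2][C:1](=[CH2:7])OC(C)=O`, which bears C1, C2, C5 and C7, and partner B is `CC/[CH:6]=[N:8]/C`, which bears C6 and N8.

C5 and C7 are the two ends of the diene, with C2 and C1 between them, and the ester oxygen stands on C1. The imine carbon C6 carries an ethyl group and N8 carries a methyl group. Two bonds form, C5-C6 and C7-N8, and a ring of six atoms closes through C5, C2, C1, C7, N8 and C6. C2-C1 rises to a double bond, while C5-C2, C1-C7 and C6-N8 each drop to a single bond.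

What should happen at the two new bonds? The forecaster mistakenly reasoned that the oxygen on C1 would make C5 the most nucleophilic carbon of the diene, a role that this oxygen in fact gives to C7. It expected C6 to be the electrophilic end of the imine. In its view, C5-C6 should therefore form first and be fairly advanced at the transition state. It expected C7-N8 to lag, since the nitrogen would be the donor end of the imine and its methyl group would add pressure.

How high should the barrier be? The forecaster argued that a neutral imine with no acid or charge to help would be a reluctant dienophile, and it expected a barrier to match.

Where should the saddle point lie? The forecaster concluded that the transition state would stand midway along the path. It expected C5-C6 to be short there, and it expected C7-N8 to be long and open.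

Now the calculation comes in. The setting, unless another is named: electronic energy, ωB97M-V/def2-TZVP//B3LYP-D3(BJ)/def2-SVP, the gas phase, with a barrier measured from the separated molecules. The path computed for this step runs through the endo saddle point, though the exo one is lower in energy.

How high is the barrier? A first figure for the climb is a 21.8 kcal/mol barrier in electronic energy above the separated molecules at B3LYP-D3(BJ)/def2-SVP in the gas phase. The climb in the setting of this text comes out as a 27.1 kcal/mol barrier in electronic energy above the separated molecules at ωB97M-V/def2-TZVP//B3LYP-D3(BJ)/def2-SVP in the gas phase. The blind forecast of 27.0 kcal/mol for the barrier in electronic energy above the separated molecules at ωB97M-V/def2-TZVP//B3LYP-D3(BJ)/def2-SVP in the gas phase turned out 0.1 kcal/mol too low, which counts as a hit.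

What do the two molecules pay to reach the saddle point? The electronic distortion energy of partner B at B3LYP-D3(BJ)/def2-SVP in the gas phase, 11.3 kcal/mol, is smaller than that of partner A, 25.8 kcal/mol. Set against these stands an electronic interaction energy of -15.2 kcal/mol between the two distorted partners at the transition state at B3LYP-D3(BJ)/def2-SVP in the gas phase. The frontier orbitals offer two pairings of the partners. The gap from the HOMO of partner B to the LUMO of partner A at B3LYP-D3(BJ)/def2-SVP, 5.5 eV, is smaller than the gap from the HOMO of partner A to the LUMO of partner B at B3LYP-D3(BJ)/def2-SVP, 6.5 eV.

And the end of the path? The step as a whole comes with a reaction energy that comes to -34.7 kcal/mol in electronic energy between the separate, relaxed molecules of the two sides at ωB97M-V/def2-TZVP//B3LYP-D3(BJ)/def2-SVP in the gas phase.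

What does the saddle point look like? The structure has a single imaginary frequency of 482i cm-1, and its reacting atoms form a ring of six atoms.

The carbon-carbon bond comes first in the account. The optimised structure has a C5-C6 distance of 2.22 Å at the transition state, next to a C5-C6 distance of 1.55 Å at the product end of the path. The blind forecast of 2.15 Å for C5-C6 at the transition state turned out 0.07 Å too short, which counts as a hit.

Then the carbon-nitrogen bond. Here the geometry shows a C7-N8 distance of 2.06 Å, next to a C7-N8 distance of 1.45 Å at the product end of the path. The blind forecast of 2.50 Å for C7-N8 at the transition state turned out 0.44 Å too long.

How far has each bond come? The charges are IAO charges and the bond orders are of Wiberg's kind, in the IAO basis, at B3LYP-D3(BJ)/def2-SVP. The bond order of C5-C6 at the transition state, 0.37, is smaller than that of C7-N8, 0.43. Along the chain of partner A the computed values are C2-C1 with a bond order of 1.37 at the transition state, C5-C2 with a bond order of 1.47 and C1-C7 with a bond order of 1.41. Partner B has C6-N8 with a bond order of 1.51.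

Progress along the path can be put in shares of each change. C5-C6 stands at 38% of its change in bond order, and C7-N8 stands at 43% of its change in bond order. C7-N8 and C5-C6 are about equally far along at the transition state, with a synchronicity of 0.94 at the transition state. The guess that C5-C6 would form first, with C7-N8 lagging, did not hold. On average the two forming bonds stand at 40% of their change in bond order at the transition state.

On the position of the saddle point along the path, the blind forecast that the transition state would be central holds: the saddle point is central.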